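A forecaster working blind had the structures in front of it, the bonds that change, the level and the medium, and it had no number from the calculation. The step it was shown reads `CS(=O)(=O)[N:4]=[N+:9]=[N-:7].C[CH:2]=[CH2:3]>>CS(=O)(=O)[N:4]1[N:9]=[N:7][CH2:3][C@@H:2]1C`. The step drawn here, read from left to right, is a 1,3-dipolar cycloaddition of an azide to an alkene. Partner A is `CS(=O)(=O)[N:4]=[N+:9]=[N-:7]`, which bears N4, N7 and N9, and partner B is `[CH2:3]=[CH:2]C`, which bears C2 and C3. In the drawing, N4 carries the sulfonyl group, C2 carries the methyl group and C3 is the methylene end of the double bond. N4-C2 and N7-C3 are the new bonds, and they close a five-membered ring in which N9 links N4 to N7. C2-C3 drops to a single bond, and so does N4-N9.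

The forecaster reasoned that the sulfonyl group would make the azide an electron-poor dipole and that the methyl group would make the alkene modestly electron-rich. It reasoned that the electrophilic end N7 would meet the more nucleophilic carbon C3, so N7-C3 should be the shorter of the two forming bonds. N4-C2 was expected to stay longer, with a weaker electronic pull expected at that end. The forecaster assumed that bending the dipole and pyramidalizing the alkene would cost real energy. It expected the sulfonyl group to bring the barrier down relative to an alkyl azide, and it expected the methyl group to help a little. The forecaster inferred from its lengths and its barrier that the transition state should be central, neither early nor late.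

Now the calculation. Along the route from the two partners to the ring, the path has a single stage. At the transition state the reacting atoms form a ring of five atoms. For the bond at the sulfonyl-bearing nitrogen, the optimised structure has N4-C2 at 2.24 Å at the transition state. The forecast of 2.35 Å for N4-C2 proved 0.11 Å too long, which counts as a hit. The second new bond stands at N7-C3 at 2.11 Å. The forecast of 2.05 Å for N7-C3 proved 0.06 Å too short, which counts as a hit. The finished ring has N4-C2 at 1.48 Å at the product end of the path and N7-C3 at 1.48 Å.

How far have these bonds come? Here by bond order is meant the Wiberg bond order in the IAO basis, by charge the IAO charge, at B3LYP-D3(BJ)/def2-SVP. The saddle point carries an N4-C2 bond order of 0.27 at the transition state and an N7-C3 bond order of 0.38. Within partner A the structure has an N4-N9 bond order of 1.35 and an N9-N7 bond order of 2.13, and within partner B a C2-C3 bond order of 1.55. N4-C2 has covered 28% of the way to its product bond order, and N7-C3 has covered 38% of the way to its product bond order. On average the two forming bonds stand at 33% of their change in bond order. As to the position of the saddle point along the path, the blind forecast that the transition state would be central does not hold: the saddle point is early.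

The charges can be read atom by atom. C2 starts with a charge of -0.12 e on C2 at the reactant end of the path and arrives at a charge of -0.05 e on C2 at the transition state. C3 starts with a charge of -0.31 e on C3 at the reactant end of the path and arrives at a charge of -0.29 e on C3 at the transition state. On the azide, N4 goes from a charge of -0.53 e on N4 at the reactant end of the path to a charge of -0.49 e on N4 at the transition state, and N7 goes from a charge of -0.11 e on N7 at the reactant end of the path to a charge of -0.11 e on N7 at the transition state.

For the energies that now enter, the setting, unless another is named: electronic energy, ωB97M-V/def2-TZVP//B3LYP-D3(BJ)/def2-SVP, the gas phase, with a barrier measured from the separated molecules. Which pair of frontier orbitals lies closer? Partner B offers the HOMO of partner B at -7.0 eV at B3LYP-D3(BJ)/def2-SVP, and partner A offers the LUMO of partner A at -2.1 eV at B3LYP-D3(BJ)/def2-SVP. The gap from the HOMO of partner A to the LUMO of partner B at B3LYP-D3(BJ)/def2-SVP, 8.7 eV, is larger than the gap from the HOMO of partner B to the LUMO of partner A at B3LYP-D3(BJ)/def2-SVP, 4.9 eV.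

Reaching the saddle point has a price for each partner and a return from their contact. The 25.4 kcal/mol of electronic energy to distort partner A, the 6.2 kcal/mol of electronic energy to distort partner B and the electronic interaction energy of -20.6 kcal/mol between them add up to the barrier of 11.0 kcal/mol in electronic energy above the separated molecules at B3LYP-D3(BJ)/def2-SVP in the gas phase. For the whole step the calculation has a reaction energy of -31.2 kcal/mol in electronic energy between the separate, relaxed molecules of the two sides at ωB97M-V/def2-TZVP//B3LYP-D3(BJ)/def2-SVP in the gas phase.

The height of the barrier remains. One set of structures, the saddle point and the minima on both sides as optimised at B3LYP-D3(BJ)/def2-SVP, gives a barrier in electronic energy above the separated molecules in the gas phase of 11.0 kcal/mol at B3LYP-D3(BJ)/def2-SVP, 9.6 kcal/mol at B3LYP-D3(BJ)/6-31G(d), 15.6 kcal/mol at ωB97X-D/def2-SVP, 19.8 kcal/mol at ωB97X-D/def2-TZVP and 18.1 kcal/mol at ωB97M-V/def2-TZVP. The blind forecast of 19.0 kcal/mol for the barrier in electronic energy above the separated molecules at ωB97M-V/def2-TZVP//B3LYP-D3(BJ)/def2-SVP in the gas phase proved 0.9 kcal/mol too high, which counts as a hit.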